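Which groups sit on or next to the reacting atoms? You can read them off the drawing, `CS[C:7]1=[CH:4][C@H:1]2[C:3](Cl)=[CH:5][C@@H:9]1[C:10](=O)[O:11]2>>O=[C:10]=[O:11].CS[c:7]1[cH:9][cH:5][c:3](Cl)[cH:1][cH:4]1`: a methylthio group stands on C7, next to C9, and a chlorine stands on C3, next to C1.

As drawn, from left to right, this step is a retro-Diels-Alder loss of carbon dioxide from the bicyclic adduct of a 2-pyrone and an alkyne.

What do you have on the left? One bicyclic molecule, with C1 and C9 as its bridgeheads, each carrying one hydrogen. Three bridges of two atoms each join them: C7-C4 and C5-C3, both drawn double, and C10-O11, where C10 also carries a carbonyl oxygen. What do you have on the right? Two separate molecules. One is carbon dioxide, made up of C10, O11 and that carbonyl oxygen. The other is a benzene ring of six labelled carbons, with the methylthio group and the chlorine para to each other.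

Which bonds are gone? C9-C10 breaks, and C1-O11 breaks. Which bonds are new? You will find no bond on the right between two atoms that were unbonded on the left. O11-C10 rises to a double bond. In the six-membered carbon ring, C9-C5, C9-C7, C3-C1 and C1-C4 gain double-bond character, while C5-C3 and C7-C4 become bonds of the benzene ring.

Geometries, harmonic frequencies and energies are all computed at B3LYP-D3(BJ)/def2-SVP in the gas phase; in this class one molecule becomes two; the two reaction energies told here are taken between the separate, relaxed molecules of the two sides, as the product side's energy less the reactant side's; each species counts as an ideal gas at 1 atm, 298.15 K.

In electronic energy the reaction energy is -47.9 kcal/mol, in free energy -61.1 kcal/mol: this step's correction comes to -13.2 kcal/mol.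

The entropy term alone comes to -12.0 kcal/mol: two molecules move and turn freely where one did, and what was vibration is now free motion; the rest of the correction, -1.2 kcal/mol, is zero-point energy and thermal enthalpy.

Whatever the class, over 8,144 computed steps in which one molecule becomes two, the largest with 24 non-hydrogen atoms, the corrections have their median at -15.1 kcal/mol; -17.1 kcal/mol to -13.3 kcal/mol holds four in five; a step of an unknown class can go by this: take 15.1 kcal/mol off its electronic reaction energy, give or take 2.0 kcal/mol. The margin is too narrow for some kinds of splitting, though, which take off about 18 kcal/mol.

Counting this class alone, 367 steps give a median correction of -13.5 kcal/mol, four in five between -14.4 kcal/mol and -12.9 kcal/mol; the step told here stands inside that range.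

The reaction energy in free energy of a further step of this class is estimated by its electronic reaction energy less 13.5 kcal/mol, the margin being 0.9 kcal/mol (how far that range reaches from its median); what the margin covers is the correction's spread, not the error of a reaction energy.

For this step the count of molecules alone leads to -63.0 kcal/mol, the calculation to -61.1 kcal/mol: a gap of 1.9 kcal/mol, inside the count's margin of 2.0 kcal/mol.

With the class's median instead, -47.9 kcal/mol less 13.5 kcal/mol makes -61.4 kcal/mol, 0.3 kcal/mol away from the computed -61.1 kcal/mol, inside the class's margin of 0.9 kcal/mol; here the class's rule comes nearer.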